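Read from the left side of `C[SiH:3](C)[O:6]/[CH:4]=[CH:2]\[CH:9]=[N:5]\c1ccc(C#N)cc1>>C[SiH:3](C)[N:5](c1ccc(C#N)cc1)/[CH:9]=[CH:2]\[CH:4]=[O:6]`, a dimethylsilyl group, with one hydrogen on Si3 beside its two methyl groups, sits on O6, and a para-cyanophenyl group sits on N5.

As drawn, from left to right, this step is a 1,5-shift of a silyl group from oxygen to nitrogen.

The reactant, `C[SiH:3](C)[O:6]/[CH:4]=[CH:2]\[CH:9]=[N:5]\c1ccc(C#N)cc1`, is a silyl ether of an enol whose far end carries an imine. O6 is joined to C4 by a single bond, C4 to C2 by a double bond, C2 to C9 by a single bond, and C9 to N5 by a double bond, and the aryl group on that imine nitrogen stands trans to C2. Across the C2-C4 double bond, O6 and C9 stand cis. The product, `C[SiH:3](C)[N:5](/[CH:9]=[CH:2]\[CH:4]=[O:6])c1ccc(C#N)cc1`, is an aldehyde at the C4 end of the chain and a silylated enamine at the C9 end, with N5 and C4 cis across the C9-C2 double bond. The two molecules are isomers, and neither bears a formal charge. On the product side the N5-Si3 bond is new, and the O6-Si3 bond is gone. Along the chain, C4-O6 rises to a double bond and C2-C4 drops to a single bond. C9-C2 rises to a double bond, and N5-C9 drops to a single bond. N5 carries three groups on the product side: Si3, C9 and the aryl ring, whose cyano group stands para to nitrogen. O6 ends as the carbonyl oxygen of the aldehyde.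

Throughout this class one molecule becomes another; the geometries, the harmonic frequencies and the energies all come from one level, B3LYP-D3(BJ)/def2-SVP in the gas phase; the two reaction energies told here are taken between the reactant and the product, each at its lowest located minimum, as the product side's energy less the reactant side's; 298.15 K, every species an ideal gas at 1 atm.

A correction of +1.5 kcal/mol leads from this step's reaction energy of 3.3 kcal/mol in electronic energy to 4.8 kcal/mol in free energy.

The number of molecules stays the same, so translation and nearly all rotation carry over: the entropy term alone comes to +1.2 kcal/mol; beside the entropy term stands +0.3 kcal/mol of zero-point energy and thermal enthalpy.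

Across all classes, over 14,077 computed steps in which one molecule becomes another (none larger than 26 non-hydrogen atoms), the median of the corrections is 0.0 kcal/mol and four in five fall between -1.7 kcal/mol and +2.8 kcal/mol; for any such step of a class not counted here the electronic reaction energy stands as the estimate; margin 2.8 kcal/mol.

In this one class 66 steps are counted: median correction +1.4 kcal/mol, four fifths of them between +0.3 kcal/mol and +2.5 kcal/mol; this step's own correction lies inside that range.

Knowing the class sharpens the estimate: add 1.4 kcal/mol to the electronic reaction energy of a further step to reach the one in free energy, margin 1.1 kcal/mol, as far as that range reaches from the median; neither margin says how accurate a reaction energy is at this level: each measures the spread of the correction.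

Here the rule by the count of molecules leaves 3.3 kcal/mol as it stands, and the calculation gives 4.8 kcal/mol: a gap of 1.5 kcal/mol, inside that rule's margin of 2.8 kcal/mol.

By the class's rule the estimate is 3.3 kcal/mol plus 1.4 kcal/mol, or 4.7 kcal/mol: a gap of 0.1 kcal/mol to the computed 4.8 kcal/mol, inside that rule's margin of 1.1 kcal/mol; the nearer estimate is the class's.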